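`[CH2:9]=[O+:7][O-:3].CCO[C:6](C)=[CH2:2]>>CCO[C:6]1(C)[CH2:9][O:7][O:3][CH2:2]1`

`[CH2:9]=[O+:7][O-:3].C[C:6](c1ccccc1)=[CH2:2]>>C[C:6]1(c2ccccc2)[CH2:9][O:7][O:3][CH2:2]1`

Taken from left to right as drawn, the one reaction is a 1,3-dipolar cycloaddition of a carbonyl oxide to an alkene and so is the other.

The ethoxy member and the phenyl member have the same carbonyl oxide on the left-hand side: the methylene carbon C9 is double-bonded to O7, which carries the positive formal charge and is singly bonded to O3, which carries the negative one. Its partner on that side is, in each member, an alkene with a methylene end, C2, double-bonded to C6, and C6 also carries a methyl group. The right-hand side of each member is one neutral molecule with a five-membered ring of three carbons and two adjacent oxygens. Two bonds are new on that side: C9-C6 forms and O3-C2 forms. The ring runs C6, C9, O7, O3, C2 and back to C6. C9-O7 drops to a single bond, C6-C2 drops to a single bond, and both formal charges are gone. The one group that is changed stands on C6: an ethoxy group, attached through its oxygen, in the ethoxy member, and a phenyl group, attached through a ring carbon, in the phenyl member. C6 is an atom whose bonds change, so on each side the group sits directly on such an atom: on the alkene carbon at the left, on a ring carbon at the right.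

Lower means more negative or less positive, and a lower member is named only where the two differ by more than 1.0 kcal/mol; at neither level is a structure relaxed again: reactants and products stand as optimised at B3LYP-D3(BJ)/def2-SVP; one definition serves both members: right-hand side less left-hand side, taken between the separate, relaxed molecules of the two sides; gas phase and electronic energy are common to the four reaction energies. The ethoxy member's reaction energy at M06-2X/def2-TZVP amounts to -63.2 kcal/mol, the phenyl member's to -67.3 kcal/mol, so that the phenyl member lies 4.1 kcal/mol lower. At ωB97M-V/def2-TZVP the ethoxy member shows a reaction energy of -63.1 kcal/mol, the phenyl member one of -67.5 kcal/mol: the phenyl member is lower in reaction energy by 4.4 kcal/mol. Subtracting the ethoxy member's reaction energy from the phenyl member's gives the energy of a formal exchange: the phenyl member's reaction forwards, the ethoxy member's backwards. The step from M06-2X/def2-TZVP to ωB97M-V/def2-TZVP changes the reaction energy of the ethoxy member by +0.1 kcal/mol and that of the phenyl member by -0.2 kcal/mol; the difference was -4.1 kcal/mol and becomes -4.4 kcal/mol: a change of 0.3 kcal/mol. In this class, where 196 pairs of 175 reactions are counted, the median sizes are 0.3 kcal/mol for the shift of a reaction energy and 0.3 kcal/mol for the change of a difference; in eight pairs out of ten the change stays at 0.5 kcal/mol or less; a lower member is named at M06-2X/def2-TZVP in 128 pairs; at ωB97M-V/def2-TZVP that member stays lower in 121, gives way in none, and the call is too close in 7; this pair was itself counted. If a further pair from the class is to be judged, the difference at M06-2X/def2-TZVP serves as the estimate at ωB97M-V/def2-TZVP, to within 0.5 kcal/mol eight times out of ten; the ranking is kept in 121 of 128 ranked pairs; in this class one reaction energy alone shifts no more than a difference changes: 0.3 kcal/mol against 0.3 kcal/mol in the median; what is measured is the change of level, not the error of either level. In this pair the difference changes by 0.3 kcal/mol, within the rule's 0.5 kcal/mol; and the phenyl member keeps the lower reaction energy from M06-2X/def2-TZVP to ωB97M-V/def2-TZVP.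

How often such an estimate holds was counted on some computed cases of the class; for further cases it may hold less often.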